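At what point of its path does the saddle point of the step `COCC[C:3](C)=[O+:2][BH3-:9]>>COCC[C@@H:3](C)[O:2][BH2:9]` lie, and where does that place the step among others of its class?

The groups at the reacting atoms can be read off the drawing. In the reactant `[BH3-:9][O+:2]=[C:3](C)CCOC`, C3 carries a methyl group and a chain of two methylene groups that ends in a methoxy group, and it is joined to O2 by a double bond. C3 holds no hydrogen here. Counted from C3, the chain runs through both methylene carbons to the ether oxygen, and that oxygen carries the methyl group of the methoxy unit. On the other side of O2 stands B9, which carries three hydrogens, H9 among them. The drawing puts a formal positive charge on O2 and a formal negative charge on B9. The atoms C3, O2, B9 and H9 are linked in that sequence, with H9 at the open end.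

The step drawn here, read from left to right, is a hydride shift from boron to carbon in the Lewis adduct of a borane and a carbonyl compound.

In the product `[BH2:9][O:2][C@H:3](C)CCOC`, the former H9 stands on C3. H9-C3 is the new bond, and B9-H9 breaks in the same step. C3-O2 drops to a single bond. O2 stays attached to B9 in both drawings, and that link is drawn single on both sides. B9 keeps its two other hydrogens, so it has three neighbours in the product, where the reactant gives it four. C3 has three neighbours in the reactant and four in the product: the methyl group, the methoxy-bearing chain, O2 and the former H9. These four are all different, so C3 is a stereocentre, and the product is drawn with one configuration there. The product carries no formal charges. The methyl group on C3 and the whole methoxy-bearing chain appear unchanged on both sides, and none of their bonds takes part in the change. The two bonds to follow along the path are H9-C3 and B9-H9, the one forming and the other breaking.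

How far a bond has come means the share that it has made of its change in Wiberg bond order between the path's two ends; energies are electronic, at B3LYP-D3(BJ)/def2-SVP, in the gas phase, counted from the minimum at the reactant end of the path. The step has a barrier of 16.4 kcal/mol and a reaction energy of -31.5 kcal/mol. The saddle point in numbers: H9-C3 2.15 Å (bond order 0.04) and B9-H9 1.24 Å (bond order 0.91). At the saddle point the two forming and breaking bonds have come 4% of their way on the mean; its class, 85 steps computed alike, has a median of 10%, with eight of ten from 4% to 14%: this step lies at the lower edge of that span, within a point of its end. These steps split at their median reaction energy, -37.5 kcal/mol: the more downhill half has its saddle points at a median of 12%, the other half at 10%: 2 points apart, the more downhill half the further along, but step by step the tie is weak (a correlation of -0.16 between reaction energy and progress; short of -0.50): in this class the two halves do not part clearly; this step is of the less downhill half. Its class beside two others computed alike, in the order of their median reaction energies; each gives that median and the median of how far the bonds have come at the saddle points: this step's own class, 85 steps: -37.5 kcal/mol, 10%; 111 steps of the kind a Chapman rearrangement: -18.7 kcal/mol, 46%; 167 steps of the kind a [1,7]-sigmatropic hydrogen shift: -1.8 kcal/mol, 49%. Within 6 points of the median of this step's class: there lie eight of ten or more of its steps, and so much a next step of the class has to allow for.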